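I start with what the forecaster could see. It had the two structures, `C/C(=C/O)CC(N)=O` and `C[C@]1([C@@H](N)O)CC1=O`, the bonds that change, the method and the medium. It had no number of the calculation. I will walk the same road and keep the numbers back until I need them.

The labelled reaction is `C/[C:2](C[C:5](=O)[NH2:4])=[CH:9]/O>>C[C@:2]1([C@H:9](O)[NH2:4])C[C:5]1=O`. I read the bonds off it. C5 is the amide carbon. N4 is its nitrogen. C2 carries the methyl group, and C9 carries the hydroxyl group. C5-C2 forms, and a three-membered ring with a ketone in it closes. N4-C9 forms, and C9 ends up bearing both nitrogen and oxygen. C5-N4 breaks. The four reacting atoms make a ring of four at the transition state. That much is plain from the drawing.

Now the forecaster's reasoning. The forecaster reasoned that the amide nitrogen is conjugated with its carbonyl group, so that parting C5 from N4 should cost a great deal. It thought that the product would give nothing back, since the small ring with its ketone should be a costly thing to build. The forecaster judged that the new centre at C9 would repay only a small part of this. The forecaster concluded that the product should lie above the reactant and that the barrier should be large. The forecaster inferred that the transition state would come late. It pictured the breaking bond as stretched beyond an ordinary single bond. It expected the new bond from nitrogen to C9 to be already formed in good part, but it expected that bond to stay somewhat longer than the breaking one.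

I turn to the calculation, geometry first. The saddle point has a single imaginary frequency of 501i cm-1. The calculation gives lengths of 2.11 Å for C5-C2 and 1.72 Å for N4-C9 and 1.54 Å for C5-N4 at the transition state. For scale I take the ends of the path: the calculation gives C5-N4 measuring 1.36 Å at the reactant end of the path, and N4-C9 measuring 1.46 Å at the product end of the path. I set the two nitrogen bonds side by side: N4-C9 at the transition state, 1.72 Å, is longer than C5-N4, 1.54 Å.

What moves in the imaginary mode? The calculation says that N4-C9 makes up 89% of the stretching of the three forming and breaking bonds in the imaginary mode.

How far has each bond come? A convention is needed here: the charges are IAO charges and the bond orders are of Wiberg's kind, in the IAO basis, at B3LYP-D3(BJ)/def2-SVP. By this count N4-C9 stands at 64% of its change in bond order at the transition state, and C5-N4 stands at 33% of its change in bond order. For the ring closure, C5-C2 stands at 26% of its change in bond order. Over the set, on average the three forming and breaking bonds stand at 41% of their change in bond order. On the sequence, along the path N4-C9 changes before C5-N4, and along the path C5-C2 lags behind N4-C9. On the form of the path, the path runs in two stages through a single transition state, with no minimum between them.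

The charges next. On the methyl-bearing carbon the calculation gives a charge of -0.02 e on C2 at the reactant end of the path and a charge of -0.23 e on C2 at the transition state. On the hydroxyl-bearing carbon it gives a charge of 0.02 e on C9 at the reactant end of the path and a charge of 0.20 e on C9 at the transition state.

Now I need energies, and again a convention: energies are given in electronic energy at ωB97M-V/def2-TZVP//B3LYP-D3(BJ)/def2-SVP in the gas phase, unless something else is named, and a barrier is counted from the minimum at the reactant end of the path. The calculation gives a reaction energy of 41.7 kcal/mol in electronic energy between the minima at the two ends of the path at ωB97M-V/def2-TZVP//B3LYP-D3(BJ)/def2-SVP in the gas phase. For the climb it gives a 75.7 kcal/mol barrier in electronic energy above the minimum at the reactant end of the path at ωB97M-V/def2-TZVP//B3LYP-D3(BJ)/def2-SVP in the gas phase.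

I go through the verdicts item by item. On the new nitrogen bond: the blind forecast of 2.05 Å for N4-C9 at the transition state came out 0.33 Å too long. On the breaking amide bond: the forecast of 1.98 Å for C5-N4 came out 0.44 Å too long. On the position of the saddle point: the blind forecast that the transition state would be late does not hold: the transition state is central. On the height: the blind forecast of 62.0 kcal/mol for the barrier in electronic energy above the minimum at the reactant end of the path at ωB97M-V/def2-TZVP//B3LYP-D3(BJ)/def2-SVP in the gas phase came out 13.7 kcal/mol too low.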